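Let us start from what is drawn. In the reactant `C=[C:6]([C:4]#N)[N:2]=[C:9]=O` the atom C6 is an alkene carbon: it is double-bonded to a terminal methylene group, it carries the cyano group through C4, and it carries the isocyanate group through N2. Inside the isocyanate, N2 is double-bonded to C9, and C9 is double-bonded to its oxygen. In the product `C=[C:6]=[N:2][C:9](=O)[C:4]#N` the cyano group has moved. C4 now sits on C9, which has become a carbonyl carbon bonded to N2, and the methylene carbon, C6 and N2 make a cumulated chain.

So we can write the bookkeeping straight from the two drawings. C6-C4 breaks. C9-C4 forms. C6-N2 rises to a double bond. N2-C9 drops to a single bond. The cyano group travels from one end of the unit C6, N2, C9 to the other end, and at the saddle point the reacting atoms C4, C6, N2 and C9 form a ring of four atoms. The saddle point and the minima on both sides of it are optimised at B3LYP-D3(BJ)/def2-SVP in the gas phase; every other level we write up is a single point on those structures.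

Two questions go on the board. How does the barrier respond when we leave the level of the geometries for each of the other three? And how high is it at each of them? Before any energy, our convention: energies are given in electronic energy at B3LYP-D3(BJ)/def2-SVP in the gas phase, unless something else is named, and a barrier is counted from the minimum at the reactant end of the path.

We take the shifts in the order of the names, starting with the same method and basis set minus the correction term. Here the calculation finds that in electronic energy in the gas phase, the change from B3LYP-D3(BJ)/def2-SVP to B3LYP/def2-SVP//B3LYP-D3(BJ)/def2-SVP moves the barrier, counted from the minimum at the reactant end of the path, by 0.3 kcal/mol, which counts as about the same. Next we turn to a different method together with a different basis set, and in electronic energy in the gas phase, the change from B3LYP-D3(BJ)/def2-SVP to M06-2X/def2-TZVP//B3LYP-D3(BJ)/def2-SVP raises the barrier, counted from the minimum at the reactant end of the path, by 2.4 kcal/mol. For the third of the single-point levels, in electronic energy in the gas phase, the change from B3LYP-D3(BJ)/def2-SVP to ωB97M-V/def2-TZVP//B3LYP-D3(BJ)/def2-SVP moves the barrier, counted from the minimum at the reactant end of the path, by 0.0 kcal/mol, which counts as about the same.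

Now the heights themselves, in that same order: with the saddle point and the minima on both sides kept as optimised at B3LYP-D3(BJ)/def2-SVP, the barrier in electronic energy above the minimum at the reactant end of the path in the gas phase comes to 83.4 kcal/mol at B3LYP-D3(BJ)/def2-SVP, 83.7 kcal/mol at B3LYP/def2-SVP, 85.8 kcal/mol at M06-2X/def2-TZVP and 83.4 kcal/mol at ωB97M-V/def2-TZVP.

That leaves the two ends of the path. How far apart are the minima? At the level of the geometries we get a reaction energy of 29.6 kcal/mol in electronic energy between the minima at the two ends of the path at B3LYP-D3(BJ)/def2-SVP in the gas phase. The single point that comes next has a reaction energy of 28.9 kcal/mol in electronic energy between the minima at the two ends of the path at B3LYP/def2-SVP//B3LYP-D3(BJ)/def2-SVP in the gas phase. Then comes a reaction energy of 29.3 kcal/mol in electronic energy between the minima at the two ends of the path at M06-2X/def2-TZVP//B3LYP-D3(BJ)/def2-SVP in the gas phase. The final entry on the board is a reaction energy of 28.2 kcal/mol in electronic energy between the minima at the two ends of the path at ωB97M-V/def2-TZVP//B3LYP-D3(BJ)/def2-SVP in the gas phase.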